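Student: What does it do to this rearrangement if one methyl group on the nitrogen is swapped for an amino group?

Tutor: Start with what is drawn. The methyl member is `C[O:8][CH2:9][CH:1](C)[N:5](C)C` and the amino member is `C[O:8][CH2:9][CH:1](C)[N:5](C)N`. In each, N5 sits on C1, which also bears a methyl group, and the methoxy oxygen O8 sits on the neighbouring methylene carbon C9. In the product, `C[O:8][CH:1](C)[CH2:9][N:5](C)C` for the methyl member, the two heteroatoms have changed places. C9-N5 forms and C1-O8 forms, while C9-O8 breaks and C1-N5 breaks. The four reacting atoms make a ring of four atoms at the transition state. The group that varies stands directly on N5, an atom that gives up one bond and takes on another. The oxygen side is drawn alike in the two molecules.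

From the structures alone, the forecaster pictured N5 bridging the two carbons and sharing its lone pair with both. It reasoned that a methyl group would make N5 a readier partner for that bridging. The forecaster argued that an amino group would pull electron density away from N5 and should make a cation-like nitrogen costlier. It thought that the amino-bearing nitrogen might leave C1 more readily, but that its weaker grip on C9 would outweigh this. The forecaster expected the methyl member to have the lower barrier, by a gap beyond the noise.

A word on conventions: barriers are counted from the minimum at the reactant end of the path; unless something else is named they are given in electronic energy, in the gas phase, at ωB97M-V/def2-TZVP//B3LYP-D3(BJ)/def2-SVP. The blind forecast that the methyl member would have the lower barrier holds: the barrier in electronic energy above the minimum at the reactant end of the path at ωB97M-V/def2-TZVP//B3LYP-D3(BJ)/def2-SVP in the gas phase for the amino member, 81.5 kcal/mol, is higher than that for the methyl member, 76.5 kcal/mol. As for the size of the gap, the blind forecast of 3.0 kcal/mol for the gap by which the methyl member would lie below the other, both barriers taken in electronic energy above the minimum at the reactant end of the path at ωB97M-V/def2-TZVP//B3LYP-D3(BJ)/def2-SVP in the gas phase, came out 2.0 kcal/mol too small, which counts as a hit. Set side by side, the barrier in electronic energy above the minimum at the reactant end of the path at ωB97M-V/def2-TZVP//B3LYP-D3(BJ)/def2-SVP in the gas phase of the amino member lies 5.0 kcal/mol above that of the methyl member.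

Now the transition states, beginning with the bonds to N5. In the optimised structures, C9-N5 at the transition state of the amino member, 1.63 Å, is longer than that bond at the transition state of the methyl member, 1.58 Å, and C1-N5 at the transition state of the amino member, 1.68 Å, is longer than that bond at the transition state of the methyl member, 1.62 Å. Next come the two bonds to O8. The calculation finds that C9-O8 at the transition state of the amino member, 2.25 Å, is shorter than that bond at the transition state of the methyl member, 2.35 Å.

To say how far each bond has come we need a definition: the bond orders are of Wiberg's kind, in the IAO basis, at B3LYP-D3(BJ)/def2-SVP. Within the methyl member, C9-N5 is further along than C1-N5 at the transition state of the methyl member, and at the transition state of the methyl member, C1-O8 is less advanced than C1-N5. For its partner, at the transition state of the amino member, C9-N5 is further along than C1-N5, and at the transition state of the amino member, C1-N5 is further along than C1-O8. On the evenness of the four changes, the synchronicity at the transition state of the methyl member, 0.56, is smaller than that at the transition state of the amino member, 0.63. Overall, the transition state is central in both members. Where the step ends, the reaction energy in electronic energy between the minima at the two ends of the path at ωB97M-V/def2-TZVP//B3LYP-D3(BJ)/def2-SVP in the gas phase for the methyl member, -2.9 kcal/mol, and that for the amino member, -3.6 kcal/mol, are about the same.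

And the C1-O8 distance at the transition state?

In this pair the lower barrier in electronic energy above the minimum at the reactant end of the path at ωB97M-V/def2-TZVP//B3LYP-D3(BJ)/def2-SVP in the gas phase goes with the longer C1-O8 distance at the transition state.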